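I start with the bonds in `C[C:8](=[O:6])[C-:7](C)[N+:9]#[C:5]c1ccco1>>C[c:8]1[o:6][c:5](-c2ccco2)[n:9][c:7]1C`. C5-O6 has to form. It is the one new bond, and no bond breaks. C8-O6 drops to a single bond. C7-C8 rises to a double bond. C5-N9 is drawn triple on the left and double in a Kekulé form of the ring on the right.

What sits on these atoms? C5 carries the furan ring. C8 carries a methyl group and holds O6 as its carbonyl oxygen. C7 carries the other methyl group and the negative sign of the drawing. N9 carries the positive sign and stands between C7 and C5. So the chain O6, C8, C7, N9, C5 closes on itself when O6 reaches C5. The product has a five-membered ring beside the furan ring. The step drawn here, read from left to right, is a ring closure of a C-acyl nitrile ylide to an oxazole.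

Now I write down what is open. How long is the new bond at the saddle point? How far have the bond orders moved there? How high is the climb, and where does the path end?

I go to the transition state. The saddle point carries a single imaginary frequency of 112i cm-1. The optimised structure has C5-O6 measuring 2.38 Å at the transition state, and the path finishes with C5-O6 measuring 1.36 Å at the product end of the path.

Next I need a measure of bond change. The charges are IAO charges and the bond orders are of Wiberg's kind, in the IAO basis, at B3LYP-D3(BJ)/def2-SVP. The new bond stands at a bond order of 0.20 for C5-O6 at the transition state, and C5-O6 has made 13% of its change in bond order. What about the three drawn bonds that change their character? For the carbonyl bond, the bond next to it and the bond that was triple, I read a bond order of 1.67 for C8-O6, a bond order of 1.14 for C7-C8 and a bond order of 1.92 for C5-N9. Where does that put the saddle point on the path? This is an early transition state.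

Does charge shift on the two ends of the new bond on the way there? For the carbon end I have 0.00 e on C5 at the reactant end of the path and 0.07 e on C5 at the transition state. For the oxygen end I have -0.44 e on O6 at the reactant end of the path and -0.43 e on O6 at the transition state.

I turn to the energy. Unless the sentence names something else, read every energy as electronic energy at ωB97M-V/def2-TZVP on geometries from B3LYP-D3(BJ)/def2-SVP in the gas phase and every barrier as measured from the minimum at the reactant end of the path. How high is the climb? The ring closure needs a barrier of 1.2 kcal/mol in electronic energy above the minimum at the reactant end of the path at ωB97M-V/def2-TZVP//B3LYP-D3(BJ)/def2-SVP in the gas phase. And where does it end? The path finishes with a -49.5 kcal/mol reaction energy in electronic energy between the minima at the two ends of the path at ωB97M-V/def2-TZVP//B3LYP-D3(BJ)/def2-SVP in the gas phase.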